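Notes to self, on one change in one cycloaddition. The drawing comes first: `C[N+:4](=[CH2:3])[N-:1]C(=O)C(F)(F)F.N#CC[C:5]#[CH:2]>>C[N:4]1[CH2:3][C:5](CC#N)=[CH:2][N:1]1C(=O)C(F)(F)F`. In the partner `[CH2:3]=[N+:4](C)[N-:1]C(=O)C(F)(F)F`, the trifluoroacetyl group sits on N1, the methyl group sits on N4, and C3 is a plain methylene end. The alkyne `[CH:2]#[C:5]CC#N` carries a cyanomethyl group on C5, while C2 bears hydrogen. The second member keeps that first partner and swaps the alkyne for `Clc1ccc([C:5]#[CH:2])cc1`, with a 4-chlorophenyl group on C5. Everything else stays as it was.

Two bonds form: C3-C5 and N1-C2. C3-N4 drops to a single bond, and C2-C5 drops from a triple to a double bond. The product is a five-membered ring. The varied group therefore stands directly on a reacting atom: C5 is one end of a new bond, and the group is one atom away from C3-C5 as drawn. N1-C2 forms at the other end of the alkyne, next door to C5.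

So the questions to keep in front of me are these. What does the swap on C5 do to the barrier? How far has C3-C5 come at the transition state in each member, and how far has N1-C2? How evenly do the two new bonds change? Where does each step end?

The barrier comes first, and the convention needs fixing before any energy: energies are given in electronic energy at ωB97M-V/def2-TZVP//B3LYP-D3(BJ)/def2-SVP in the gas phase and a barrier is counted from the separated molecules, unless something else is named. In the calculation, going from the cyanomethyl member to the 4-chlorophenyl member raises the barrier in electronic energy above the separated molecules at ωB97M-V/def2-TZVP//B3LYP-D3(BJ)/def2-SVP in the gas phase by 1.7 kcal/mol, from 11.5 kcal/mol to 13.2 kcal/mol.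

Now the two transition states, with one note on the measure of bond change: the bond orders are of Wiberg's kind, in the IAO basis, at B3LYP-D3(BJ)/def2-SVP. As for the position on the path, the transition state is early in both members.

I start with C3-C5, the bond at the carbon that carries the group, and then go to N1-C2. For these bonds, the two members are about the same in the mean share of their change in bond order that the two forming bonds have made, the share of its change in bond order that C3-C5 has made and the share of its change in bond order that N1-C2 has made, all at the transition state. Within the 4-chlorophenyl member, C3-C5 and N1-C2 are about equally far along at the transition state of the 4-chlorophenyl member.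

Next, how evenly do the two bonds change? Here the computed structures give a contrast: the synchronicity at the transition state of the 4-chlorophenyl member, 0.96, is larger than that at the transition state of the cyanomethyl member, 0.88.

Then the far end of the path, the two ring products. For these, the reaction energy in electronic energy between the separate, relaxed molecules of the two sides at ωB97M-V/def2-TZVP//B3LYP-D3(BJ)/def2-SVP in the gas phase for the 4-chlorophenyl member, -58.4 kcal/mol, is higher than that for the cyanomethyl member, -60.2 kcal/mol.

One last entry, to set beside the barrier gap noted above: the barrier in electronic energy above the separated molecules at B3LYP-D3(BJ)/def2-SVP in the gas phase for the cyanomethyl member, 5.4 kcal/mol, is lower than that for the 4-chlorophenyl member, 7.7 kcal/mol.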